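What happens to the bonds in `CC(C)(C)/[CH:9]=[CH:5]\[CH2:3][SiH3:6]>>CC(C)(C)[C@@H:9]([CH:5]=[CH2:3])[SiH3:6]`, and how high is the barrier of this step among the steps of its class? Si6-C9 has to form and Si6-C3 has to break. The step drawn here, read from left to right, is a 1,3-silyl shift of an allylsilane. The reactant is a neutral, acyclic molecule with one carbon-carbon double bond, C5-C9. C3 is a methylene carbon: it bears two hydrogens, the silyl group through Si6, and C5. C5 bears one hydrogen and lies between C3 and C9. C9 bears one hydrogen and a tert-butyl group, whose central carbon carries three methyl groups. As drawn, the tert-butyl group on C9 and C3 on C5 stand on the same side of the C5-C9 double bond. Si6 bears three hydrogens and has C3 as its one bond to carbon. These three hydrogens stay on Si6 in the step, and the hydrogens on C3, C5 and C9 stay where they are. The tert-butyl group stays on C9. Beside the two silicon-carbon bonds, two carbon-carbon bonds change: C3-C5 rises to a double bond and C5-C9 drops to a single bond. In the product, Si6 is bonded to C9, and C3 and C5 make up a terminal vinyl group, with C3 as a methylene end that carries no silicon. C9 now bears four different substituents, namely hydrogen, the tert-butyl group, the silyl group and the vinyl group, and it is drawn as a stereocentre of one configuration. On geometries from B3LYP-D3(BJ)/def2-SVP throughout: electronic energies in the gas phase, with barriers from the reactant at its lowest located minimum. This step's barrier is 52.3 kcal/mol at B3LYP-D3(BJ)/def2-SVP and 50.3 kcal/mol at ωB97M-V/def2-TZVP: it moves by -2.0 kcal/mol. That move has a median of -1.5 kcal/mol in its class (138 steps computed alike) and runs from -2.7 kcal/mol to 0.0 kcal/mol in eight of ten: this step lies inside that span. A next step of this class computed alike: its barrier at B3LYP-D3(BJ)/def2-SVP plus the class's median, give or take 1.5 kcal/mol, is what to expect at ωB97M-V/def2-TZVP: it held in eight of ten or more of these steps. On this step itself 52.3 kcal/mol with the median added gives 50.8 kcal/mol, 0.5 kcal/mol from the 50.3 kcal/mol at ωB97M-V/def2-TZVP: within that allowance; taken as it is, the barrier at B3LYP-D3(BJ)/def2-SVP misses that at ωB97M-V/def2-TZVP by 2.0 kcal/mol; this step is one of the 138 steps counted.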